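Start with the drawing. The pentafluorophenyl member runs `CC[S@:3](=O)[O:4][CH2:2][C:1]#[C:9]c1c(F)c(F)c(F)c(F)c1F>>CC[S@:3](=O)(=[O:4])[C:9](c1c(F)c(F)c(F)c(F)c1F)=[C:1]=[CH2:2]`, and the 4-methoxyphenyl member starts from `CC[S@:3](=O)[O:4][CH2:2][C:1]#[C:9]c1ccc(OC)cc1` and ends at `[CH2:2]=[C:1]=[C:9](c1ccc(OC)cc1)[S:3](=O)(=[O:4])CC`. S3 carries an ethyl group and a double-bonded oxygen, and O4 links it to the methylene carbon C2. C2 sits on the alkyne carbon C1, and the other alkyne carbon, C9, carries the ring. C9-S3 forms and C2-O4 breaks, while C1-C2 and O4-S3 each rise to a double bond and C1-C9 drops from a triple to a double bond, leaving an allene with sulfur on C9. The path runs through a ring of five atoms: S3, O4, C2, C1 and C9. The one change is the ring on C9, directly on an atom that gains a bond.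

The forecaster reasoned that S3 would attack C9 with its lone pair and that electron density would collect on C9. From the structures one would expect the pentafluorophenyl ring to take up that density and make the alkyne a readier target for sulfur. The 4-methoxyphenyl ring should do the opposite, pushing density from its para oxygen into the alkyne. The forecaster concluded that the pentafluorophenyl member would have the lower barrier by a clear margin.

A word on the energies: what follows is electronic energy at ωB97M-V/def2-TZVP on geometries from B3LYP-D3(BJ)/def2-SVP in the gas phase wherever nothing else is named, with each barrier counted from the reactant at its lowest located minimum. The blind forecast that the pentafluorophenyl member would have the lower barrier holds: the barrier in electronic energy above the reactant at its lowest located minimum at ωB97M-V/def2-TZVP//B3LYP-D3(BJ)/def2-SVP in the gas phase for the 4-methoxyphenyl member, 34.8 kcal/mol, is higher than that for the pentafluorophenyl member, 27.3 kcal/mol. On the size of the gap, the blind forecast of 2.5 kcal/mol for the gap by which the pentafluorophenyl member would lie below the other, both barriers taken in electronic energy above the reactant at its lowest located minimum at ωB97M-V/def2-TZVP//B3LYP-D3(BJ)/def2-SVP in the gas phase, came out 5.0 kcal/mol too small. Put side by side, the barrier in electronic energy above the reactant at its lowest located minimum at ωB97M-V/def2-TZVP//B3LYP-D3(BJ)/def2-SVP in the gas phase of the 4-methoxyphenyl member lies 7.5 kcal/mol above that of the pentafluorophenyl member.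

On to the transition states, where by bond order is meant the Wiberg bond order in the IAO basis, by charge the IAO charge, at B3LYP-D3(BJ)/def2-SVP. The ring sits on C9. The next bond to ask about is C9-S3. Here C9-S3 at the transition state of the 4-methoxyphenyl member, 2.39 Å, is longer than that bond at the transition state of the pentafluorophenyl member, 1.92 Å. At the breaking end of the ring, C2-O4 at the transition state of the 4-methoxyphenyl member, 1.97 Å, is longer than that bond at the transition state of the pentafluorophenyl member, 1.65 Å. Within each member, at the transition state of the pentafluorophenyl member, C9-S3 is further along than C2-O4, while at the transition state of the 4-methoxyphenyl member, C2-O4 is further along than C9-S3. As for where each saddle point sits on the path, the transition state of the pentafluorophenyl member is late, and the transition state of the 4-methoxyphenyl member is central.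

Now the charges, starting at the carbon that carries the ring: the charge on C9 at the transition state of the pentafluorophenyl member, -0.24 e, is more negative than that at the transition state of the 4-methoxyphenyl member, -0.04 e. At the methylene end, the charge on C2 at the transition state of the pentafluorophenyl member, -0.07 e, is more positive than that at the transition state of the 4-methoxyphenyl member, -0.11 e. On the sulfur side, the charge on S3 at the transition state of the 4-methoxyphenyl member, 1.45 e, is more negative than that at the transition state of the pentafluorophenyl member, 1.68 e, and the charge on O4 at the transition state of the pentafluorophenyl member, -0.66 e, is more positive than that at the transition state of the 4-methoxyphenyl member, -0.73 e.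

The step ends at the allene, and there the reaction energy in electronic energy between the separate, relaxed molecules of the two sides at ωB97M-V/def2-TZVP//B3LYP-D3(BJ)/def2-SVP in the gas phase for the pentafluorophenyl member, -10.6 kcal/mol, and that for the 4-methoxyphenyl member, -11.2 kcal/mol, are about the same. A second energy for the same pair comes from the functional behind the geometries: the barrier in electronic energy above the reactant at its lowest located minimum at B3LYP-D3(BJ)/def2-SVP in the gas phase for the 4-methoxyphenyl member, 34.0 kcal/mol, is lower than that for the pentafluorophenyl member, 35.1 kcal/mol.

How does the barrier stand beside the C9-S3 distance at the transition state?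

In this pair the lower barrier in electronic energy above the reactant at its lowest located minimum at ωB97M-V/def2-TZVP//B3LYP-D3(BJ)/def2-SVP in the gas phase goes with the shorter C9-S3 distance at the transition state.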